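`C/[C:4](O)=[N:6]\[C:9](O)=[CH:1]/C`

A: One bond has to be made: C4-C1 forms. C9-C1 drops to a single bond, C9-N6 rises to a double bond, and C4-N6 drops to a single bond. The open chain is `C/[C:4](O)=[N:6]\[C:9](O)=[CH:1]/C`, the product is `C[C:4]1(O)[N:6]=[C:9](O)[CH:1]1C`.
B: C1 and C4 are the two ends of the chain C1, C9, N6, C4, so a ring closes. At the transition state the reacting atoms form a ring of four atoms. How high is the barrier, and what does it come to in time?
A: The convention comes before any energy: what follows is free energy (low modes after Grimme, 1 M) at ωB97M-V/def2-TZVP on geometries from B3LYP-D3(BJ)/def2-SVP in the gas phase wherever nothing else is named, with each barrier counted from the minimum at the reactant end of the path. The calculation finds a barrier in free energy (low modes after Grimme, 1 M) above the minimum at the reactant end of the path at ωB97M-V/def2-TZVP//B3LYP-D3(BJ)/def2-SVP in the gas phase that comes to 36.9 kcal/mol.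
B: Say what the two derived quantities are.
A: The rate constant is what transition state theory gives for such a barrier at one temperature, for the gas phase. The half-life is the time after which half of the starting molecules are left at that rate constant.
B: Then the lower of the two temperatures?
A: There the closure has an Eyring rate constant of 7.6 x 10^-11 s-1 at 353 K (80 °C), from the free energy (low modes after Grimme, 1 M) barrier carried to that temperature. That yields a half-life of 290.0 y at 353 K (80 °C), from the free energy (low modes after Grimme, 1 M) barrier carried to that temperature. Such a time is longer than a working life.
B: And the other temperature?
A: The same treatment leads to an Eyring rate constant of 1.5 x 10^-8 s-1 at 393 K (120 °C), from the free energy (low modes after Grimme, 1 M) barrier carried to that temperature, which corresponds to a half-life of 519.0 d at 393 K (120 °C), from the free energy (low modes after Grimme, 1 M) barrier carried to that temperature. That is a time counted in years.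
B: How firmly do these times stand?
A: Only as firmly as the barrier behind them.
None of these times is sharper than the barrier behind it, and a barrier at this level may be off by 3 to 5 kcal/mol, which at room temperature is a factor of about 160 to 4,600 in rate.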